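Let me lay out the shared ground. Both paths start from the same two molecules and use the same four reacting atoms. One partner is `O=[C:4]=[C:2](F)F`. C4 is its carbonyl carbon, double-bonded to oxygen and to C2. C2 carries two fluorines. The other partner is `FC(F)(F)O[C:3]#[C:1]C(F)(F)F`. C1 and C3 share a triple bond. C3 carries the trifluoromethoxy group, and C1 carries the trifluoromethyl group. C3 is the heavier-group carbon. C1 is the lighter-group carbon.

I count what any outcome needs. C2 and C4 each take one new bond to the triple-bond pair. Two bonds form in each path. In both, C2-C4 drops to a single bond. C3-C1, drawn triple at the start, stands as a double bond in the product. Each product holds a four-membered ring.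

Now the fork. The pair C1 and C3 can meet the pair C2 and C4 in two ways. I take the heavier-group carbon to carbonyl carbon path now: `O=[C:4]=[C:2](F)F.FC(F)(F)O[C:3]#[C:1]C(F)(F)F>>O=[C:4]1[C:2](F)(F)[C:1](C(F)(F)F)=[C:3]1OC(F)(F)F`. Here C4-C3 forms and C2-C1 forms. The product is `O=[C:4]1[C:3](OC(F)(F)F)=[C:1](C(F)(F)F)[C:2]1(F)F`. The trifluoromethoxy group stands on the ring carbon bonded to C4.

The lighter-group carbon to carbonyl carbon path crosses the pairing: `O=[C:4]=[C:2](F)F.FC(F)(F)O[C:3]#[C:1]C(F)(F)F>>O=[C:4]1[C:2](F)(F)[C:3](OC(F)(F)F)=[C:1]1C(F)(F)F`. Here C4-C1 forms and C2-C3 forms. The product is `O=[C:4]1[C:1](C(F)(F)F)=[C:3](OC(F)(F)F)[C:2]1(F)F`. The trifluoromethyl group stands on the ring carbon bonded to C4.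

Three things are open. How far has each new bond come at its transition state? What barrier belongs to each path? And what separates the two transition states?

I walk the heavier-group path up to its saddle point. Two contacts matter there, the two bonds being made. The calculation has C2-C1 at 2.84 Å and C4-C3 at 2.01 Å at the transition state of the heavier-group carbon to carbonyl carbon path.

I commit to that and turn to the other pairing. The optimised structure has C2-C3 at 2.96 Å and C4-C1 at 1.98 Å at the transition state of the lighter-group carbon to carbonyl carbon path.

Both saddle points are in place. The next question is their height. Energies are given in electronic energy at ωB97M-V/def2-TZVP//B3LYP-D3(BJ)/def2-SVP in the gas phase and a barrier is counted from the complex of the two partners, unless something else is named. Now I set the two paths side by side. In the calculation, going from the lighter-group carbon to carbonyl carbon path to the heavier-group carbon to carbonyl carbon path raises the barrier in electronic energy above the complex of the two partners at ωB97M-V/def2-TZVP//B3LYP-D3(BJ)/def2-SVP in the gas phase by 2.8 kcal/mol, from 14.2 kcal/mol to 17.0 kcal/mol.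

I commit to the result: the lighter-group carbon to carbonyl carbon path is favoured over the heavier-group carbon to carbonyl carbon path, of the paths computed.

What separates the two transition states? I take it one item at a time. One convention comes in here. The bond orders are of Wiberg's kind, in the IAO basis and the charges are IAO charges, at B3LYP-D3(BJ)/def2-SVP.

How far along the path does each saddle point stand? The transition state is early in both paths.

Which new bond has come further on the heavier-group path? At the transition state of the heavier-group carbon to carbonyl carbon path, C2-C1 is less advanced than C4-C3.

And on the lighter-group path? At the transition state of the lighter-group carbon to carbonyl carbon path, C2-C3 is less advanced than C4-C1.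

Next I go through the charges, atom by atom. C2 carries the two fluorines. I take that atom now. The charge on C2 at the transition state of the lighter-group carbon to carbonyl carbon path, 0.38 e, is more negative than that at the transition state of the heavier-group carbon to carbonyl carbon path, 0.41 e.

C4 is the carbonyl carbon, bonded to oxygen. The charge on C4 at the transition state of the lighter-group carbon to carbonyl carbon path, 0.26 e, and that at the transition state of the heavier-group carbon to carbonyl carbon path, 0.27 e, are about the same.

Then I move to the two atoms of the triple bond. They carry a charge of 0.20 e on C3 at the transition state of the heavier-group carbon to carbonyl carbon path and a charge of -0.10 e on C1. Beside these stand a charge of 0.25 e on C3 at the transition state of the lighter-group carbon to carbonyl carbon path and a charge of -0.13 e on C1.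

What about the far ends of the paths? The two products hold the same ring and the same groups, placed the other way round. The reaction energy in electronic energy between the minima at the two ends of the path at ωB97M-V/def2-TZVP//B3LYP-D3(BJ)/def2-SVP in the gas phase on the lighter-group carbon to carbonyl carbon path, -79.2 kcal/mol, and that on the heavier-group carbon to carbonyl carbon path, -78.5 kcal/mol, are about the same.

One check remains. I read the barriers once more, from the method that gave the geometries. The calculation there comes to a barrier of 14.0 kcal/mol in electronic energy above the complex of the two partners at B3LYP-D3(BJ)/def2-SVP in the gas phase on the heavier-group carbon to carbonyl carbon path. Beside it stands a barrier of 10.7 kcal/mol in electronic energy above the complex of the two partners at B3LYP-D3(BJ)/def2-SVP in the gas phase on the lighter-group carbon to carbonyl carbon path.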